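In the reaction as drawn, `c1ccc([C:1]#[N+:9][N-:6][C:8](c2ccco2)=[CH2:7])cc1>>c1ccc([C:1]2=[N:9][N:6]=[C:8](c3ccco3)[CH2:7]2)cc1`, a phenyl ring sits on C1, and a furan ring, attached through the carbon next to its oxygen, sits on C8. The step drawn here, read from left to right, is a 1,5-electrocyclisation of an N-vinyl nitrile imine. The reactant is an open-chain molecule in which the five reacting atoms stand in the row C1, N9, N6, C8, C7. Its nitrile imine part spans the first three of these: C1 is triply bonded to N9, N9 bears a formal positive charge, and N6 bears a formal negative charge. Its vinyl part is the other two: C8 is doubly bonded to C7, and C7 is a methylene end with two hydrogens. The product is a molecule without formal charges, built around one five-membered ring of three carbon atoms and two adjacent nitrogen atoms. Only one new bond appears in the drawing: C1-C7 forms, and it joins the two ends of the row. Among the heavy atoms, C1 has two neighbours on the reactant side and three on the product side. No bond between two atoms is lost outright; the other changes are changes of bond order. C1-N9 goes from a triple bond to a double bond, N6-C8 rises to a double bond, and C8-C7 drops to a single bond. On the product side, C7 is the one ring atom that has four single bonds, and the formal charges on N9 and N6 are gone. Both reaction energies are differences between the reactant and the product, each at its lowest located minimum, product side less reactant side; energies, geometries and harmonic frequencies alike come from B3LYP-D3(BJ)/def2-SVP, gas phase; throughout this class one molecule becomes another. This step's reaction energy: -41.3 kcal/mol in electronic energy, -39.8 kcal/mol with zero-point energy; the correction is +1.5 kcal/mol. Every vibration keeps some energy even at absolute zero, its zero-point energy; the number of molecules stays the same, so no free motion is traded for vibration: the correction comes from vibrations that have grown stiffer or softer. Class aside, over 14,077 computed steps in which one molecule becomes another, none larger than 26 non-hydrogen atoms, the corrections have their median at 0.0 kcal/mol; -0.9 kcal/mol to +1.8 kcal/mol holds four in five; for a step whose class is not counted, that gives: the electronic reaction energy as it stands, margin 1.8 kcal/mol. Narrowed to this class (133 counted steps) the median correction is +1.5 kcal/mol and four in five fall between +1.2 kcal/mol and +1.7 kcal/mol; this step lies inside that range. With the class known, add 1.5 kcal/mol to a further step's electronic reaction energy to get the one with zero-point energy, with a margin of 0.3 kcal/mol, that range's farthest reach from its median; what the margin covers is the correction's spread, not the error of a reaction energy. Here the rule by the count of molecules leaves -41.3 kcal/mol as it stands, and the calculation gives -39.8 kcal/mol: a gap of 1.5 kcal/mol, inside that rule's margin of 1.8 kcal/mol. With the class's median, -41.3 kcal/mol plus 1.5 kcal/mol, the estimate for this step, -39.8 kcal/mol, meets the computed value to the tenth; on this step the class's rule is the closer of the two. This step's electronic reaction energy is better taken from ωB97M-V/def2-TZVP, which on the same geometries gives -51.4 kcal/mol.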